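`c1c(ccc2N(C(/C(c12)=C/[C:5](=O)[O-:7])=O)Cc1ccccc1)F.C[CH2:6][Br:3]`

O7-C6 has to form and C6-Br3 has to break, and those are the bonds drawn as changing in this step: `c1c(ccc2N(C(/C(c12)=C/[C:5](=O)[O-:7])=O)Cc1ccccc1)F.C[CH2:6][Br:3]>>c1cc(CN2C(=O)/C(=C/[C:5](=O)[O:7][CH2:6]C)c3c2ccc(c3)F)ccc1.[Br-:3]`. The step is an SN2 attack on an alkyl halide by a carboxylate.

Now for what sits on the reacting atoms. O7 is one of the two oxygens of the carboxylate group, bonded to C5 and carrying the formal negative charge. C5 is joined to an alkene carbon bearing one hydrogen. The other alkene carbon belongs to a five-membered ring that holds the amide, with a benzyl group on its nitrogen and a fluorine on the fused benzene ring. C6 is a methylene carbon with a methyl group and Br3 on it. In the product O7 is the ester oxygen between C5 and C6, and Br3 is a bromide ion.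

The drawing tells me which atoms are involved, and the rest needs the calculation. How far apart are O7, C6 and Br3 in the transition structure, and how straight is that line? How far has each bond changed there? C5-O7 is drawn as a single bond on both sides, so what does the calculation make of it? Which partner gives up charge? What is the barrier?

The saddle point has O7-C6 of length 2.06 Å and C6-Br3 at 2.47 Å at the saddle point. For scale, the computation returns a C6-Br3 length of 1.98 Å at the path's start and an O7-C6 distance of 1.46 Å in the path's last minimum. The three reacting atoms make an angle O7-C6-Br3 of 166° at the saddle point.

For the numbers that come next, GFN2-xTB supplied both the charges and the Wiberg bond orders. The transition state shows O7-C6 with a bond order of 0.30 at the transition state and C6-Br3 with a bond order of 0.53. The carboxylate carbon's bond to the attacking oxygen appears as C5-O7 with a bond order of 1.39.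

On the question of charge, the substrate has given up charge at the saddle point, and the bromoethane has taken up charge at the saddle point.

That leaves the height of the step. Here is the basis for the energy: gas-phase free energy (298 K, 1 atm, Grimme's treatment of low modes) is meant, measured from the partners' complex, where nothing else is named. A neural network potential named OrbMol v2 supplied the coordinates and energies. The calculation puts this step at an 18.4 kcal/mol barrier. A single starting conformer lies behind the barrier. The potential mimics ωB97M-V/def2-TZVPD.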